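`Clc1ccc([CH:6]=[N+:2]=[N-:8])cc1.CS[CH:4]=[CH2:7]`

The ring of reacting atoms at the saddle point has five atoms, C6, N2, N8, C7 and C4, and it belongs to this reaction: `Clc1ccc([CH:6]=[N+:2]=[N-:8])cc1.CS[CH:4]=[CH2:7]>>CS[C@H:4]1[C@@H:6](c2ccc(Cl)cc2)[N:2]=[N:8][CH2:7]1`.

Take the partners one at a time. One partner is a diazo compound. C6 carries one hydrogen and a chlorophenyl ring, with the chlorine para to C6, and it is drawn double-bonded to N2. N2 bears the formal plus charge and is drawn double-bonded to the terminal N8, which bears the formal minus charge. That gives a chain of three atoms with C6 and N8 as its ends. The other partner is methyl vinyl sulfide. C4 carries one hydrogen and the sulfur with its methyl group, and it is double-bonded to C7, a methylene end.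

Now read across the arrow. Two bonds form: C6 joins C4, and N8 joins C7. Both belong to the same step, and with them the chain and the vinyl unit close up. C6-N2 drops to a single bond. C4-C7 drops to a single bond. The product has a five-membered ring running C4, C6, N2, N8, C7, with no formal charges left on the nitrogens. Mind the connectivity: the carbon with the chlorophenyl ring ends up next to the carbon with the sulfur, and the methylene ends up on N8. C4 and C6 are stereocentres in the product, each with its hydrogen.

How high is the pass to this ring?

Each number in a solvent rests on single points at the gas-phase geometries, in electronic energy at B3LYP-D3(BJ)/def2-SVP, and is set against the gas phase; the barrier is counted from the complex of the two partners; up to 0.5 kcal/mol counts as about the same. For this step the calculation gives a barrier of 21.9 kcal/mol in the gas phase. With the conductor-like model, acetonitrile lowers the barrier by 0.5 kcal/mol; toluene lowers it by 0.3 kcal/mol: both count as about the same as in the gas phase. With SMD, acetonitrile lowers the barrier by 0.9 kcal/mol; toluene lowers it by 0.6 kcal/mol. Which of the two continuum models is used, the conductor-like one or SMD, moves the barrier by no more than 0.5 kcal/mol for either solvent. By charge is meant the IAO charge. The labelled atoms are C6, N2 and N8 of the diazo chain and C4 and C7 of the vinyl unit: C6-C4 and N8-C7 form, C6-N2 and C4-C7 drop to single bonds, and N8-N2 stands double as drawn on both sides. Signs aside, the labelled atoms bear 0.28 e less charge at the transition state than at the reactant end of the path. Of every 100 steps computed alike whose labelled atoms bear over 0.10 e less charge, signs aside, at the transition state, acetonitrile in the conductor-like model lowers the barrier in 31, leaves it about the same in 36 and raises it in 33: this step is one of the 36 with about the same barrier; in SMD acetonitrile lowers this step's barrier.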